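The step as drawn is `CS(=O)(=O)[N:8]=[N+:9]=[N-:1].CN1C(=O)[CH:5]=[CH:7]C1=O>>CN1C(=O)[C@H:5]2[N:8](S(C)(=O)=O)[N:9]=[N:1][C@H:7]2C1=O`. A sulfonyl group bearing a methyl sits on N8, and N1 at the other end of the three-nitrogen chain carries no substituent. C5 and C7 are joined by a double bond. Each holds one hydrogen and is bonded to a carbonyl carbon of a ring that closes through a nitrogen bearing a methyl.

Partner A is `CS(=O)(=O)[N:8]=[N+:9]=[N-:1]`, which bears N1, N8 and N9, and partner B is `CN1C(=O)[CH:5]=[CH:7]C1=O`, which bears C5 and C7.

As drawn, from left to right, this step is a 1,3-dipolar cycloaddition of an azide to an alkene.

Which bonds have to change? Two bonds form, N8-C5 and N1-C7. C5-C7 drops to a single bond, and N8-N9 drops to a single bond as well.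

Does anything lie between the reactants and the product? Along the path the bonds change in one stage.

How long are the new bonds at the saddle point? The optimised structure has 2.10 Å for N8-C5 and 2.04 Å for N1-C7 at the transition state. The bonds finish with N8-C5 at 1.48 Å at the product end of the path and N1-C7 at 1.48 Å.

How far has each bond come in electronic terms? For this question, the bond orders are of Wiberg's kind, in the IAO basis and the charges are IAO charges, at B3LYP-D3(BJ)/def2-SVP. N8-C5 has covered 39% of the way to its product bond order at the transition state, and N1-C7 has covered 43% of the way to its product bond order. The two bonds drawn double in the reactants stand at a bond order of 1.42 for C5-C7 and a bond order of 1.39 for N8-N9.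

Where does this saddle point lie between the two ends? This is a central transition state.

Which partner gives electrons to the other? The computed structure carries a net charge of -0.02 e on partner A at the transition state and a net charge of 0.02 e on partner B at the transition state.

How high is the climb? The setting, unless another is named: electronic energy, ωB97M-V/def2-TZVP//B3LYP-D3(BJ)/def2-SVP, the gas phase, with a barrier measured from the complex of the two partners. The calculation assigns the step a barrier that comes to 25.1 kcal/mol in electronic energy above the complex of the two partners at ωB97M-V/def2-TZVP//B3LYP-D3(BJ)/def2-SVP in the gas phase.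

Where does the step end? The path closes with a reaction energy of -15.4 kcal/mol in electronic energy between the minima at the two ends of the path at ωB97M-V/def2-TZVP//B3LYP-D3(BJ)/def2-SVP in the gas phase.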